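`O=[C:8]1[CH2:5][CH:1]=[CH:9][C@H:4](c2ncco2)[O:2]1>>O=[C:8]=[O:2].c1coc(/[CH:4]=[CH:9]\[CH:1]=[CH2:5])n1`

`O=[C:8]1[CH2:5][CH:1]=[CH:9][C@H:4](C2CCCC2)[O:2]1>>O=[C:8]=[O:2].C1CCC(/[CH:4]=[CH:9]\[CH:1]=[CH2:5])C1`

Each of the two reactions drawn here, read from left to right, is a retro-hetero-Diels-Alder loss of carbon dioxide from a 3,6-dihydro-2-pyranone to a diene.

Same in the oxazol-2-yl member and the cyclopentyl member: the ring and every labelled atom. Each reactant is a six-membered cyclic ester with one carbon-carbon double bond in the ring. Going round it: O2 is bonded to the carbonyl carbon C8, whose carbonyl oxygen carries no label; C8 is bonded to the methylene carbon C5; C5 to C1; C1 is double-bonded to C9; C9 is bonded to C4; and C4 is bonded to O2, which completes the ring. C4 is a stereocentre and carries one hydrogen. Two bonds break, C5-C8 and C4-O2, and no bond forms between atoms that were apart. In the same step C5-C1 rises to a double bond, C9-C4 rises to a double bond, O2-C8 rises to a double bond, and C1-C9 drops to a single bond. The one changed group sits directly on C4, an end of the breaking C4-O2 bond. In the oxazol-2-yl member it is an oxazole ring, joined through the carbon between its ring oxygen and ring nitrogen. In the cyclopentyl member it is a saturated carbon ring. The products are carbon dioxide, made of C8, O2 and the carbonyl oxygen, and a diene running C5, C1, C9, C4, with the changed group still on C4.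

The kind of energy and the medium stay the same throughout: electronic energy, in the gas phase; for either member a barrier is the height above the reactant at its lowest located minimum; gaps of 1.0 kcal/mol or less are left uncalled; the energies at both levels rest on the geometries optimised at B3LYP-D3(BJ)/def2-SVP.

The oxazol-2-yl member's barrier stands at 47.9 kcal/mol and the cyclopentyl member's at 50.7 kcal/mol at M06-2X/def2-TZVP; the gap is 2.8 kcal/mol, and the lower barrier is the oxazol-2-yl member's.

At ωB97M-V/def2-TZVP one finds a barrier of 47.0 kcal/mol for the oxazol-2-yl member and of 49.7 kcal/mol for the cyclopentyl member; the oxazol-2-yl member's is the lower by 2.7 kcal/mol.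

The change from M06-2X/def2-TZVP to ωB97M-V/def2-TZVP moves the oxazol-2-yl member's barrier by -0.9 kcal/mol and the cyclopentyl member's by -1.0 kcal/mol; the cyclopentyl member's barrier less the oxazol-2-yl member's makes a gap of +2.8 kcal/mol before the change and of +2.7 kcal/mol after, a move of 0.1 kcal/mol.

Across 387 counted pairs of 306 reactions in this class, by size, the median move is 1.5 kcal/mol for a barrier and 0.2 kcal/mol for a gap, and eight gaps of ten move by 0.4 kcal/mol or less; 255 of the pairs have a gap that is called at M06-2X/def2-TZVP: at ωB97M-V/def2-TZVP the order is kept in 243 of these, turned round in none and too close to call in 12; the count holds this pair too.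

Should a further pair of this class come up, the gap at M06-2X/def2-TZVP stands for the gap at ωB97M-V/def2-TZVP, give or take 0.4 kcal/mol in eight cases of ten; a single barrier is another matter: its median move, 1.5 kcal/mol, is at least twice the gap's, 0.2 kcal/mol; these numbers are on the change of level alone, not on how true either level is.

This pair's own move of the gap, 0.1 kcal/mol, lies within the 0.4 kcal/mol of eight in ten; and the order stands: the lower barrier is the oxazol-2-yl member's at M06-2X/def2-TZVP and at ωB97M-V/def2-TZVP.

How often such an estimate holds was counted on some computed cases of the class; for further cases it may hold less often.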